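`CC(=O)OC[C@:1]1(C(F)(F)F)[CH2:3][C:4](=O)[O:2]1>>CC(=O)OC[C:1](C(F)(F)F)=[O:2].O=[C:4]=[CH2:3]`

`O=[C:4]1[CH2:3][C@@:1](c2cc(F)cc(F)c2)(C(F)(F)F)[O:2]1>>O=[C:4]=[CH2:3].Fc1cc(F)cc([C:1](C(F)(F)F)=[O:2])c1`

As drawn, from left to right, either reaction is a [2+2] cycloreversion of a beta-lactone to a ketene and a carbonyl compound.

Common to the acetoxymethyl member and the 3,5-difluorophenyl member is a four-membered ring made up of C1, C3, C4 and O2. C1 is a quaternary carbon that bears O2, C3, a trifluoromethyl group and one other substituent. C3 is a methylene carbon. C4 is the carbonyl carbon of the lactone, bound to C3 and O2 and carrying the exocyclic oxygen.

In both reactions the ring opens at two opposite bonds: C3-C1 breaks and O2-C4 breaks. Of the two ring bonds that remain, C3-C4 rises to a double bond and C1-O2 rises to a double bond.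

The one group that is changed is the other substituent on C1, an atom that loses its bond to C3. In the acetoxymethyl member, this group is a methylene carbon bound to C1 and carrying the oxygen of an acetate ester. In the 3,5-difluorophenyl member, it is a benzene ring bound to C1 through one ring carbon, with fluorine atoms at the two meta positions.

One product is ketene, the same molecule in both reactions, built from C3, C4 and the exocyclic oxygen. The other is a ketone with its carbonyl group at C1 and O2: `CC(=O)OCC(=O)C(F)(F)F` from the acetoxymethyl member and `O=C(c1cc(F)cc(F)c1)C(F)(F)F` from the 3,5-difluorophenyl member.

At 1.0 kcal/mol or less a gap counts as too close to call; the zero of both barriers is the reactant at its lowest located minimum; the barriers are told at B3LYP-D3(BJ)/def2-SVP, in the gas phase, all of them; no structure is optimised anew for the other kind of energy: geometries and harmonic frequencies are those of B3LYP-D3(BJ)/def2-SVP; the free energies are for 298.15 K, each molecule taken as an ideal gas at 1 atm.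

The acetoxymethyl member's barrier stands at 54.5 kcal/mol and the 3,5-difluorophenyl member's at 53.1 kcal/mol in electronic energy; the gap is 1.4 kcal/mol, and the lower barrier is the 3,5-difluorophenyl member's.

In free energy the calculation gives 51.0 kcal/mol for the acetoxymethyl member and 50.0 kcal/mol for the 3,5-difluorophenyl member, a gap of 1.0 kcal/mol: too close to call.

With the change of the kind of energy the acetoxymethyl member's barrier moves by -3.5 kcal/mol and the 3,5-difluorophenyl member's by -3.1 kcal/mol; taken as the 3,5-difluorophenyl member's barrier less the acetoxymethyl member's, the gap is -1.4 kcal/mol in electronic energy and -1.0 kcal/mol in free energy, a move of 0.4 kcal/mol.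

Across 170 counted pairs of 138 reactions in this class, the sizes of the moves have these medians: 3.4 kcal/mol for a barrier, 0.5 kcal/mol for a gap; for eight of ten gaps the move is 0.8 kcal/mol or less; counted over the 129 pairs whose gap is called in electronic energy: the same order in free energy in 115, the other order in none, too close to call in 14; this pair is among those counted.

Turning to a further pair of the class, the gap in electronic energy carries over to free energy as it is, within 0.8 kcal/mol in eight cases of ten; against a gap's 0.5 kcal/mol, a barrier's own median move is 3.4 kcal/mol: twice as much or more; these numbers are on the change of the kind of energy alone, not on how true the harmonic treatment is.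

With 0.4 kcal/mol, the move of this pair's gap lies within the 0.8 kcal/mol that eight of ten keep; and the order that is called in electronic energy cannot be called in free energy.

How often such an estimate holds was counted on some computed cases of the class; for further cases it may hold less often.

With the geometries unchanged, a better level, ωB97M-V/def2-TZVP, gives electronic barriers of 54.3 kcal/mol for the acetoxymethyl member and 57.6 kcal/mol for the 3,5-difluorophenyl member. By those values the acetoxymethyl member has the lower barrier, the reverse of the order found above. In free energy, by the same corrections as above, they become 50.8 kcal/mol for the acetoxymethyl member and 54.5 kcal/mol for the 3,5-difluorophenyl member, so there the acetoxymethyl member has the lower barrier.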